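What happens to the atoms in this step, and what margin do I keep when I estimate the barrier of a further step like it?

Start with the groups drawn at the reacting atoms, in the step `CC[C:5](/[CH:9]=[N:4]/c1ccc([N+](=O)[O-])cc1)=[N+:7]=[N-:6]>>CC[c:5]1[cH:9][n:4](-c2ccc([N+](=O)[O-])cc2)[n:6][n:7]1`.

The step drawn here, read from left to right, is a ring closure of an alpha-diazoimine to a 1,2,3-triazole.

The reactant is a single molecule, and five of its atoms concern us here. C5 carries an ethyl group and is the carbon of the diazo group: a double bond joins it to N7, and a second double bond joins N7 to N6. As drawn, N7 bears a formal positive charge and N6 a formal negative charge. N6 is the terminal atom of the diazo group, bonded to nothing else. A single bond links C5 to C9, a carbon with one hydrogen. C9 is the carbon of the imine, and a double bond joins it to N4. N4 bears a phenyl ring, and that ring has a nitro group para to N4. Read along the chain, the atoms run N6, N7, C5, C9, N4, and a nitrogen stands at each of its two ends.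

One bond forms, N4-N6, between those two ends. N4-C9 and C5-N7 drop to single bonds, and C9-C5 rises to a double bond. In the new five-membered ring of `CC[c:5]1[cH:9][n:4](-c2ccc([N+](=O)[O-])cc2)[n:6][n:7]1`, N4 is bonded to N6 as well as to C9 and its aryl group, and the formal charges on N7 and N6 are gone.

The two barriers are taken from the minimum at the reactant end of the path; one level serves throughout, B3LYP-D3(BJ)/def2-SVP in the gas phase, for geometries and harmonic frequencies too; in this class one molecule passes through the saddle point.

Zero-point energy is what a molecule's vibrations keep at absolute zero; a barrier takes in its change from starting point to saddle point.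

This step's barrier goes from 7.2 kcal/mol in electronic energy to 6.9 kcal/mol with zero-point energy: by -0.3 kcal/mol.

Counted over 39 of the class's steps, the correction has a median of -0.2 kcal/mol; the middle four fifths reach from -0.3 kcal/mol to -0.1 kcal/mol; the step told here lies at the lower end of that range.

The electronic barrier of a further step, lowered by 0.2 kcal/mol, estimates the barrier with zero-point energy; the margin, 0.1 kcal/mol, was enough for at least four in five counted steps.

The rule's answer for this step is 7.0 kcal/mol, the calculated barrier 6.9 kcal/mol; they part by 0.1 kcal/mol: inside the margin.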